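Next to the reacting atoms of `O=C[C:5]#[N+:3][S-:8].COC(=O)[C:7]#[C:1]c1ccccc1>>COC(=O)[c:7]1[s:8][n:3][c:5](C=O)[c:1]1-c1ccccc1` stand three groups: a formyl group on C5, a methyl ester group on C7 and a phenyl ring on C1. As drawn, from left to right, this step is a 1,3-dipolar cycloaddition of a nitrile sulfide to an alkyne. On the left stand two molecules. One is a chain of three atoms running from C5 through N3 to S8, with a triple bond C5-N3, a formal positive charge on N3 and a formal negative charge on S8; neither N3 nor S8 carries a substituent. The other is an alkyne with the triple bond C1-C7 and no hydrogen on either of its carbons. On the right stands one molecule, which holds every atom of the two reactants and carries no formal charge. Its core is a five-membered ring with sulfur and nitrogen as neighbours. Two bonds are new on the product side: C5-C1 forms between the carbon bearing the formyl group and the carbon bearing the phenyl ring, and S8-C7 forms between the sulfur and the carbon bearing the ester group. No connection between two atoms is gone as drawn. C5-N3 and C1-C7, each triple on the left, are ring bonds on the right. The formyl group and the phenyl ring stand on neighbouring ring atoms of the product, and the ester group stands on the ring atom bonded to sulfur. The comparison is of electronic energies in the gas phase; each reaction energy is taken between the separate, relaxed molecules of the two sides; only the level of the energy changes: the geometries are those of B3LYP-D3(BJ)/def2-SVP. From B3LYP-D3(BJ)/def2-SVP to ωB97M-V/def2-TZVP this step's reaction energy goes from -83.4 kcal/mol to -91.7 kcal/mol: a shift of -8.3 kcal/mol. For this class (396 counted steps), the shift has its median at -6.5 kcal/mol; -8.3 kcal/mol to -4.7 kcal/mol holds eight of ten; this step is among those counted and lies at the lower end of that span. Given a further step of the class, its reaction energy at B3LYP-D3(BJ)/def2-SVP less 6.5 kcal/mol stands for the one at ωB97M-V/def2-TZVP, usually to within 1.8 kcal/mol, that span's farthest reach from its median; that margin is on the change of level alone. Applied to this step, the rule turns -83.4 kcal/mol into -89.9 kcal/mol (less 6.5 kcal/mol); at ωB97M-V/def2-TZVP the calculation gives -91.7 kcal/mol, a gap of 1.8 kcal/mol, inside the margin.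

How often such an estimate holds was counted on some computed cases of the class; for further cases it may hold less often.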